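What the forecaster could see: the structures, the bonds that change, the level, the medium and what was asked. What it could not see: any number of the calculation. The reaction as drawn is `CN(C)C(=O)[CH:7]=[N+:9]=[N-:8].c1cc(C[C:1]#[CH:2])co1>>CN(C)C(=O)[C@@H:7]1[N:9]=[N:8][C:1](Cc2ccoc2)=[CH:2]1`. As drawn, from left to right, this step is a 1,3-dipolar cycloaddition of a diazo compound to an alkyne. Partner A is `CN(C)C(=O)[CH:7]=[N+:9]=[N-:8]`, which bears C7, N8 and N9, and partner B is `[CH:2]#[C:1]Cc1ccoc1`, which bears C1 and C2.

Reading the drawing: C7 carries a hydrogen and the dimethylamide carbonyl group, and N9 stands between C7 and the terminal nitrogen N8. C2 is the terminal carbon of the triple bond, C1 is its inner carbon, and a methylene links C1 to the furan ring. Two bonds form: C7-C2 and N8-C1. They close a five-membered ring of C7, N9, N8, C1 and C2. C7-N9 drops to a single bond. The drawn product has a double bond between N9 and N8 and another between C1 and C2.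

The forecaster reasoned that the amide group on C7 would pull electron density out of the dipole. It reasoned that the carbon end would then be less nucleophilic and that the barrier would be raised. The forecaster judged that the alkyne would behave as an ordinary unactivated triple bond, with the furylmethyl group on C1 only weakly donating through the saturated carbon. The forecaster judged the barrier from those two points and counted it from the complex of the partners. Terminal C2 should be the more accessible end, and C7 should be the nucleophilic end of the dipole. The forecaster expected C7-C2 to be noticeably shorter than N8-C1 at the transition state. Both distances should stay well above the final bond lengths, and the triple bond should be only partly bent. The forecaster concluded that the transition state would be central.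

On to the calculation. The path has a single stage. The saddle point is a ring of five reacting atoms in the s-trans form, with the oxygen of the carbonyl group on C7 on the side of its bond to C7 away from the double bond C7-N9. This structure has a single imaginary frequency of 509i cm-1. In that motion, C7-C2 makes up 60% of the stretching of the two forming bonds in the imaginary mode, and N8-C1 makes up 40% of the stretching of the two forming bonds in the imaginary mode.

Next, the two forming bonds at that geometry. The optimised structure has C7-C2 measuring 2.20 Å at the transition state. The forecast of 2.22 Å for C7-C2 turned out 0.02 Å too long, which counts as a hit. The nitrogen end shows N8-C1 measuring 2.24 Å. The forecast of 2.48 Å for N8-C1 turned out 0.24 Å too long. For scale, the path ends with C7-C2 measuring 1.49 Å at the product end of the path and N8-C1 measuring 1.43 Å.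

How far have the bonds come? By bond order is meant the Wiberg bond order in the IAO basis, by charge the IAO charge, at B3LYP-D3(BJ)/def2-SVP. The bond order of C7-C2 at the transition state, 0.32, and that of N8-C1, 0.28, are about the same. Around the new ring, the saddle point has a C7-N9 bond order of 1.27 at the transition state, a C2-C1 bond order of 2.52 and an N9-N8 bond order of 2.25. C7-C2 has covered 31% of the way to its product bond order, and N8-C1 has covered 26% of the way to its product bond order. The two forming bonds have made 29% of their change in bond order on average. The blind forecast that the transition state would be central does not hold: this is an early transition state.

Charge next: the path has C7 with a charge of -0.28 e at the reactant end of the path and C7 with a charge of -0.16 e at the transition state. Between the molecules, partner A has given up 0.04 e of charge at the transition state, and partner B has taken up 0.04 e of charge at the transition state.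

Now the energies. Energies are given in electronic energy at ωB97M-V/def2-TZVP//B3LYP-D3(BJ)/def2-SVP in the gas phase and a barrier is counted from the complex of the two partners, unless something else is named. The cost of bending each molecule into its saddle-point shape comes in here. The electronic distortion energy of partner B at B3LYP-D3(BJ)/def2-SVP in the gas phase, 9.3 kcal/mol, is smaller than that of partner A, 24.9 kcal/mol. Against that cost stands an electronic interaction energy of -20.2 kcal/mol between the two distorted partners at the transition state at B3LYP-D3(BJ)/def2-SVP in the gas phase. The step as a whole comes out with a reaction energy of -45.7 kcal/mol in electronic energy between the minima at the two ends of the path at ωB97M-V/def2-TZVP//B3LYP-D3(BJ)/def2-SVP in the gas phase.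

Last question: how high is the climb? Starting from the separated molecules, the calculation has a 13.9 kcal/mol barrier in electronic energy above the separated molecules at B3LYP-D3(BJ)/def2-SVP in the gas phase. Starting from the complex, the climb comes out as a 25.1 kcal/mol barrier in electronic energy above the complex of the two partners at ωB97M-V/def2-TZVP//B3LYP-D3(BJ)/def2-SVP in the gas phase. The blind forecast of 17.5 kcal/mol for the barrier in electronic energy above the complex of the two partners at ωB97M-V/def2-TZVP//B3LYP-D3(BJ)/def2-SVP in the gas phase turned out 7.6 kcal/mol too low.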